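The bonds to make and break here take their atom labels from this drawing: `c1cncc([N+:8](=[CH2:3])[CH-:9]/[CH:7]=[CH:10]\[CH3:2])c1>>c1cncc([N:8]([CH3:3])/[CH:9]=[CH:7]\[CH:10]=[CH2:2])c1`. As drawn, from left to right, this step is a [1,6] shift of hydrogen from a methyl group, cis to the dipole on the far carbon of the vinyl group, to the methylene end of a vinyl azomethine ylide, giving an N-methyl-1-aminodiene. On the left stands `[CH2:3]=[N+:8]([CH-:9]/[CH:7]=[CH:10]\[CH3:2])c1cccnc1`, on the right `[CH2:2]=[CH:10]/[CH:7]=[CH:9]\[N:8]([CH3:3])c1cccnc1`: one molecule on each side, both neutral overall. Note for later: H2-C3 is the new bond, and H2-C2 is lost. C2 and C3 are the two ends of a six-atom chain, running C2, C10, C7, C9, N8, C3. In the reactant, C2 is a methyl carbon holding H2 and two further hydrogens, and C3 is a methylene carbon with two hydrogens, double-bonded to N8. N8 carries the formal plus charge and C9 the formal minus charge; the product as drawn has no formal charges. N8 also bears a pyridine ring, attached through the carbon meta to the ring nitrogen. On the product side, C3 with the former H2 on it is a methyl group on a neutral amine nitrogen, and C2 with its two remaining hydrogens is the terminal methylene of the diene. N8-C3 drops to a single bond. C10-C7 drops to a single bond as well. C2-C10 rises to a double bond. C7-C9 rises to a double bond, drawn cis, with N8 and C10 on the same side. Both reaction energies are taken between the reactant and the product, each at its lowest located minimum, the reactant side's energy being taken off the product side's; throughout this class one molecule becomes another; a single level serves throughout, B3LYP-D3(BJ)/def2-SVP in the gas phase, for geometries and harmonic frequencies too; free energies are for ideal gases at 298.15 K, each species at 1 atm; the entropy term of a correction is minus that temperature times the change of entropy, so a loss of entropy gives it a plus sign. For this step the calculation gives a reaction energy of -26.1 kcal/mol in electronic energy and of -24.3 kcal/mol in free energy: its correction is +1.8 kcal/mol. +0.6 kcal/mol is the entropy term by itself: with the count of molecules unchanged, translation carries over and rotation nearly so; zero-point energy and thermal enthalpy account for the other +1.2 kcal/mol of the correction. Over 17,607 computed steps of every class in which one molecule becomes another (up to 26 non-hydrogen atoms), the corrections centre on a median of +0.1 kcal/mol, with four in five between -1.6 kcal/mol and +3.1 kcal/mol; so the rule by the count of molecules reads, for a step of no known class: its electronic reaction energy unchanged, with 3.0 kcal/mol as the margin. Taken by itself, this class has 127 counted steps with a median correction of +1.4 kcal/mol, and +0.3 kcal/mol to +2.5 kcal/mol holds four in five; this step lies inside that range. With the class known, add 1.4 kcal/mol to a further step's electronic reaction energy to get the one in free energy, with a margin of 1.1 kcal/mol, which is that range's greatest distance from the median and holds at least four in five of the counted corrections; what the margin covers is the correction's spread, not the error of a reaction energy; 1.1 kcal/mol on a median correction of 1.4 kcal/mol: more than half: what the class adds for a further step is the direction of the correction more than a number. Worked on this step, the rule by the count of molecules keeps -26.1 kcal/mol; the calculation has -24.3 kcal/mol; the two lie 1.8 kcal/mol apart, inside the count's margin of 3.0 kcal/mol. The class's rule yields -26.1 kcal/mol plus 1.4 kcal/mol, that is -24.7 kcal/mol, and leaves 0.4 kcal/mol to the computed -24.3 kcal/mol: inside the class's margin of 1.1 kcal/mol; of the two the class's rule lands nearer.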